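Task: follow the step `C/[CH:3]=[N+:1](/C)[O-:8].C1COC([C:6]#[CH:5])O1>>C[C@@H:3]1[N:1](C)[O:8][CH:5]=[C:6]1C1OCCO1` along its path from the reactant end to the product end, and state where its transition state lies and how high it stands.

Two bonds have to be made: C3-C6 and O8-C5. No bond breaks outright in this step. What the drawing changes besides is multiplicity: C3-N1 drops to a single bond, and C6-C5, drawn as a triple bond on the left, is drawn as a double bond on the right.

The partners can be read atom by atom. In `C/[CH:3]=[N+:1](/C)[O-:8]`, C3 carries a methyl group and a hydrogen and is double-bonded to N1. N1 carries a second methyl group and O8, and the drawing puts a positive formal charge on N1 and a negative one on O8. In `C1COC([C:6]#[CH:5])O1`, C5 is the terminal alkyne carbon with its hydrogen, and C6 is the inner alkyne carbon, bonded to the dioxolane ring. In the drawn product `C[C@@H:3]1[N:1](C)[O:8][CH:5]=[C:6]1C1OCCO1`, the new ring runs from C3 through N1, O8, C5 and C6 back to C3. Both formal charges are gone, the dioxolane ring stands on C6, and the hydrogen remains on C5.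

The step drawn here, read from left to right, is a 1,3-dipolar cycloaddition of a nitrone to an alkyne.

One convention applies to the numbers that come next. The level is B3LYP-D3(BJ)/def2-SVP in the gas phase, the energies are given in electronic energy and a barrier is counted from the complex of the two partners, unless something else is named. The bond orders are of Wiberg's kind, in the IAO basis.

Where along the path does the transition state lie? The transition state is reached at 40% of the stretch of the path in which the bonds change. How far have the two forming bonds come at that saddle point? Early or late is judged here by the bond orders: on average the two forming bonds have come 31% of their way at the transition state (early under 40%, late over 60%), which makes it early; the place on the way, in per cent of the stretch, is a second measure. How high does it stand? The calculation gives a 15.6 kcal/mol barrier above the complex of the two partners, in electronic energy at B3LYP-D3(BJ)/def2-SVP in the gas phase. Beside it stands an 18.7 kcal/mol barrier above the complex of the two partners, in electronic energy at ωB97M-V/def2-TZVP//B3LYP-D3(BJ)/def2-SVP in the gas phase. The path has a single stage.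

What lengths and bond orders do C3-C6 and O8-C5 have beyond the saddle point? At 51% of the stretch of the path in which the bonds change, the electronic energy at B3LYP-D3(BJ)/def2-SVP in the gas phase is 14.0 kcal/mol above the complex of the two partners, with C3-C6 at 2.07 Å (bond order 0.47), O8-C5 at 1.99 Å (0.47).

The same two bonds, C3-C6 and O8-C5, are the ones to read at the next point. At 97% of that stretch the energy is -29.2 kcal/mol, with C3-C6 at 1.58 Å (bond order 0.93), O8-C5 at 1.45 Å (0.99). The point at 97% of that stretch is not the path's end: its energy stands 14.5 kcal/mol above the minimum at the product end of the path. The step has a reaction energy of -43.7 kcal/mol between the minima at the two ends of the path, in electronic energy at B3LYP-D3(BJ)/def2-SVP in the gas phase.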